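Student: What does this step do to its atoms, and what margin do I keep on the barrier of a further step like it?

Tutor: Read the groups off the drawing before anything else: `[H]/N=C\[NH:4][O:9][CH2:6]O>>[H]/N=C\[N@@H+:4]([O-:9])[CH2:6]O`. The class of this step gathers steps that start from one molecule, drawn from two public data sets and recomputed at one level, in each of which, as here, a carbon-nitrogen bond forms and a carbon-oxygen bond breaks. The class takes in which changing bonds share an atom and leaves out all else in a structure; in size the members go up to 10 non-hydrogen atoms.

The reactant is an open chain of six non-hydrogen atoms, with no formal charge on any of them. At one end stands a nitrogen bearing one hydrogen, double-bonded to a carbon that also bears one hydrogen. That carbon is attached to N4, which carries a hydrogen of its own and is also bonded to O9. O9 has two neighbours, N4 and C6. C6 is a methylene carbon with two hydrogens, and besides O9 it bears a hydroxyl group, which ends the chain. The reacting atoms are three: C6, N4 and O9. C6 is the atom shared by the two changing bonds: C6-O9 breaks and C6-N4 forms in the same step. In the product the new bond C6-N4 gives N4 four neighbours and a formal positive charge, while O9, now bound to N4 alone, bears a formal negative charge.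

The two barriers are taken from the minimum at the reactant end of the path; one level serves throughout, B3LYP-D3(BJ)/def2-SVP in the gas phase, for geometries and harmonic frequencies too; in this class one molecule passes through the saddle point. The zero-point energy is the vibrational energy left at absolute zero; the saddle point's share less the starting point's is added to the electronic barrier. This step's barrier goes from 68.7 kcal/mol in electronic energy to 66.7 kcal/mol with zero-point energy: by -2.0 kcal/mol. -1.9 kcal/mol is the median correction over 111 of the class's steps, and -2.2 kcal/mol to -1.4 kcal/mol holds four in five of them; the step told here lies inside that range. With 1.9 kcal/mol taken off, the electronic barrier met the barrier with zero-point energy within 0.5 kcal/mol in at least four of five counted steps; the same serves for a further step of the class. Applied here the rule yields 66.8 kcal/mol, the calculation 66.7 kcal/mol; that leaves 0.1 kcal/mol, which is inside the margin.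

How often such an estimate holds was counted on some computed cases of the class; for further cases it may hold less often.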